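How high is the barrier of this step, and what does its transition state look like?

Start with what the forecaster had in hand. The forecaster saw the structures, the bonds that change, the level and the medium. It saw no number of the calculation. The drawing comes first. The step is `C[C:7](=[O:9])/[CH:4]=[C:8](/Oc1ccccc1)[CH3:5]>>C/[C:7]([OH:9])=[CH:4]/[C:8](Oc1ccccc1)=[CH2:5]`. The step drawn here, read from left to right, is a [1,5] sigmatropic shift of hydrogen from a methyl group, cis to the carbonyl group, to the oxygen of an enone or enal, giving a dienol.

Read the left side atom by atom. C7 carries a methyl group and the carbonyl oxygen O9, and it is joined to C4. C4 is doubly bonded to C8. C8 carries the phenoxy group and the methyl carbon C5, and H5 is one of the hydrogens on C5. Now read the right side. The former H5 is bonded to O9, C5 is a methylene end on C8, and C7 and C4 are doubly bonded. So H5-O9 forms and H5-C5 breaks. In the same drawing C5-C8 rises to a double bond, C4-C7 rises to a double bond, C8-C4 drops to a single bond and C7-O9 drops to a single bond. The hydrogen travels from one end of the chain to the other, from C5 to O9.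

Here is how the forecaster went on from that drawing. The forecaster reasoned that the dienol would lie above the ketone in energy. It reasoned that this cost would push the transition state toward the product side, so it expected a late transition state. The forecaster argued that the carbon-hydrogen bond on C5 would have to stretch considerably for the oxygen to bind the hydrogen. It thought that the ring would have to pull the enone out of conjugation. The forecaster concluded that both demands would be paid for in the barrier. It expected H5-C5 to be stretched beyond its normal length at the transition state, and it expected H5-O9 to be still fairly long there.

Now to the calculation, one question at a time. Energies need their setting stated. The setting, unless another is named: electronic energy, ωB97M-V/def2-TZVP//B3LYP-D3(BJ)/def2-SVP, the gas phase, with a barrier measured from the reactant at its lowest located minimum. How high is the climb? It comes out as a 29.0 kcal/mol barrier in electronic energy above the reactant at its lowest located minimum at ωB97M-V/def2-TZVP//B3LYP-D3(BJ)/def2-SVP in the gas phase. The blind forecast of 38.0 kcal/mol for the barrier in electronic energy above the reactant at its lowest located minimum at ωB97M-V/def2-TZVP//B3LYP-D3(BJ)/def2-SVP in the gas phase turned out 9.0 kcal/mol too high. The step as a whole comes with a 10.2 kcal/mol reaction energy in electronic energy between the reactant and the product, each at its lowest located minimum at ωB97M-V/def2-TZVP//B3LYP-D3(BJ)/def2-SVP in the gas phase.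

Next, take the bond that has to break. The optimised structures give an H5-C5 distance of 1.10 Å at the reactant end of the path and then an H5-C5 distance of 1.42 Å at the transition state. The forecast of 1.40 Å for H5-C5 turned out 0.02 Å too short, which counts as a hit. The bond being made is the other side of the same question. Here the calculation pairs an H5-O9 distance of 0.98 Å at the product end of the path with an H5-O9 distance of 1.23 Å at the transition state. As for the length of the forming bond, the forecast of 1.25 Å for H5-O9 turned out 0.02 Å too long, which counts as a hit.

Two further measures help from here. By bond order is meant the Wiberg bond order in the IAO basis, by charge the IAO charge, at B3LYP-D3(BJ)/def2-SVP. Begin with the migrating hydrogen, where the calculation sets a charge of 0.17 e on H5 at the reactant end of the path beside a charge of 0.27 e on H5 at the transition state. The carbon that gives it up has a charge of -0.40 e on C5 at the reactant end of the path and then a charge of -0.49 e on C5 at the transition state. The oxygen that receives it has a charge of -0.45 e on O9 at the reactant end of the path and then a charge of -0.44 e on O9 at the transition state.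

The hydrogen is held between a bond order of 0.43 for H5-O9 and a bond order of 0.42 for H5-C5. The C5 end of the chain shows a bond order of 1.33 for C5-C8 and a bond order of 1.31 for C8-C4. The O9 end shows a bond order of 1.39 for C4-C7 and a bond order of 1.39 for C7-O9.

What is the shape of the whole path? The path has a single stage. And how far has each bond come? H5-O9 has made 53% of its change in bond order at the transition state, and H5-C5 has made 57% of its change in bond order. H5-C5 and H5-O9 are about equally far along at the transition state. The two forming and breaking bonds have made 55% of their change in bond order on average at the transition state. On the position of the saddle point along the path, the blind forecast that the transition state would be late does not hold: this is a central transition state.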